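Settle in, all of you, and look at this step: `C[S:2]C(F)(F)F.FC(F)(F)c1cccc([C:3](=[O:6])[O:1][OH:8])c1>>C[S@@:2](C(F)(F)F)=[O:8].FC(F)(F)c1cccc([C:3]([OH:6])=[O:1])c1`. On seeing these structures, the forecaster thought of the trifluoromethyl group bound directly to S2. It reasoned that this group would pull on the sulfur and make S2 a much poorer nucleophile. That should raise the barrier.

The step drawn here, read from left to right, is an oxidation of a sulfide or thiophene at sulfur by a peracid. Partner A is `C[S:2]C(F)(F)F`, which bears S2, and partner B is `[O:6]=[C:3]([O:1][OH:8])c1cccc(C(F)(F)F)c1`, which bears O1, C3, O6, O8 and H8.

You can read the changes off the drawing yourselves. S2-O8 forms and H8-O6 forms, while O8-H8 and O8-O1 break. C3 carries O1 and O6 on both sides of the arrow, and in the same step O1-C3 rises to a double bond and C3-O6 drops to a single bond. A second trifluoromethyl group sits on the ring of partner B.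

What would that second group do? The forecaster reasoned that it would make the peracid more electrophilic and its leaving group a better one. It expected a somewhat lower barrier from this. It judged the ring effect to be more remote and smaller than the effect at sulfur. It reasoned its way from these two effects to a figure for the barrier.

And where would the proton be at the saddle point? The forecaster pictured H8 still mostly bonded to O8, with O8-H8 only slightly stretched. It expected H8-O6 to be still long, with the proton closer to O8. How far along should the whole saddle point be? The forecaster reasoned that the deactivated sulfur would shift the transition state somewhat toward product. It concluded that the transition state would be central overall.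

Now to the calculation, and you start with the proton. The path has O8-H8 at 0.99 Å at the reactant end of the path and O8-H8 at 1.02 Å at the transition state. The forecast of 1.05 Å for O8-H8 is 0.03 Å longer than the calculated value and counts as a hit.

Look across to the other oxygen. The optimised structure has H8-O6 at 1.01 Å at the product end of the path and H8-O6 at 1.59 Å at the transition state. The forecast of 1.50 Å for H8-O6 is 0.09 Å shorter than the calculated value and counts as a hit.

What about the heavy atoms? The peroxide link shows O8-O1 at 1.42 Å at the reactant end of the path and O8-O1 at 1.88 Å at the transition state. On the sulfur side you find S2-O8 at 2.05 Å and S2-O8 at 1.52 Å at the product end of the path.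

Lengths alone leave you comparing unlike bonds, so bond orders come next. By bond order is meant the Wiberg bond order in the IAO basis, by charge the IAO charge, at B3LYP-D3(BJ)/def2-SVP. The bond order of H8-O6 at the transition state, 0.17, is smaller than that of S2-O8, 0.50. The bond order of O8-O1 at the transition state, 0.46, is smaller than that of O8-H8, 0.69. The two bonds at C3 show a bond order of 1.33 for O1-C3 at the transition state and a bond order of 1.54 for C3-O6.

How far has each change come? S2-O8 has covered 43% of the way to its product bond order, and O8-O1 has covered 53% of the way to its product bond order. O8-H8 has covered 13% of the way to its product bond order, and H8-O6 has covered 17% of the way to its product bond order. The four forming and breaking bonds have made 32% of their change in bond order on average. Now the look of the saddle point as a whole: the blind forecast that the transition state would be central does not hold: the saddle point is early. The path runs in one stage, and along the path H8-O6 and O8-H8 change together.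

Where has the charge gone by then? Partner A has given up 0.48 e of charge at the transition state, and partner B has taken up 0.48 e of charge at the transition state. At the sulfur atom the path has 0.12 e on S2 at the reactant end of the path and 0.46 e on S2 at the transition state. At the departing oxygen it has -0.16 e on O1 at the reactant end of the path and -0.37 e on O1 at the transition state.

Energies are what you came for, and one convention comes ahead of them: energies are given in free energy (harmonic, 1 M) at ωB97M-V/def2-TZVP//B3LYP-D3(BJ)/def2-SVP in the gas phase, unless something else is named, and a barrier is counted from the complex of the two partners. Which pair of frontier orbitals lies closest? The gap from the HOMO of partner A to the LUMO of partner B at B3LYP-D3(BJ)/def2-SVP, 4.8 eV, is smaller than the gap from the HOMO of partner B to the LUMO of partner A at B3LYP-D3(BJ)/def2-SVP, 8.1 eV.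

What does it cost to bring the two partners into the shape of the saddle point? The electronic distortion energy of partner B at B3LYP-D3(BJ)/def2-SVP in the gas phase, 31.2 kcal/mol, is larger than that of partner A, 1.2 kcal/mol. Against that stands an electronic interaction energy of -21.6 kcal/mol between the two distorted partners at the transition state at B3LYP-D3(BJ)/def2-SVP in the gas phase.

What about the step from end to end? The calculation has a -41.5 kcal/mol reaction energy in free energy (harmonic, 1 M) between the minima at the two ends of the path at ωB97M-V/def2-TZVP//B3LYP-D3(BJ)/def2-SVP in the gas phase.

Now the climb. Take the electronic picture from the free molecules: here you have a barrier in electronic energy above the separated molecules at B3LYP-D3(BJ)/def2-SVP in the gas phase that comes to 10.7 kcal/mol. And the height that this case turns on? For that you have a barrier in free energy (harmonic, 1 M) above the complex of the two partners at ωB97M-V/def2-TZVP//B3LYP-D3(BJ)/def2-SVP in the gas phase that comes to 25.9 kcal/mol. The blind forecast of 24.0 kcal/mol for the barrier in free energy (harmonic, 1 M) above the complex of the two partners at ωB97M-V/def2-TZVP//B3LYP-D3(BJ)/def2-SVP in the gas phase lies 1.9 kcal/mol under the calculated value and counts as a hit.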